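Student: How would somebody who sees only the two structures estimate this step, and how high does the barrier come out?

Tutor: The forecaster thought at once of a shift of the carbamoyl group from oxygen to carbon. Let me put the structures down, so that you can read along. The reactant is `C/[CH:8]=[C:9](/O)[O:6][C:4](N)=O` and the product is `C[C@@H:8]([C:9](O)=[O:6])[C:4](N)=O`. In the reactant the carbamoyl carbon C4 is bonded to O6, and O6 is bonded to C9, which has a double bond to C8. In the product C4 is bonded to C8, which also bears the methyl group. Between the two pictures C4-O6 breaks and C8-C4 forms. C8-C9 drops to a single bond, and C9-O6 rises to a double bond. The reacting atoms C4, O6, C9 and C8 form a ring of four atoms at the transition state.

Now the reasoning of the forecast. The forecaster reasoned that a ring of four reacting atoms is an electronically disfavoured arrangement for such a shift. It thought that the carbonyl group at the migrating carbon would ease this somewhat, because the enol carbon could attack that carbon in the manner of an addition while the oxygen is pushed out as a leaving group. The forecaster argued that the amino group would work against the step, since it should make the migrating carbon a poorer target and the breaking bond harder to loosen. From these reasons it expected a high barrier. The forecaster judged that the product would be the stabler side, but that the gap would not be large enough to put the transition state close to the reactant. It therefore expected a central transition state with both partial bonds long. The forecaster reasoned that the forming carbon-carbon bond should be the longer of the two, because such bonds would form at greater separations than the carbon-oxygen bond they replace.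

Next, what the calculation gives, beginning with the geometry. The saddle point shows 1.85 Å for C4-O6 and 2.25 Å for C8-C4 at the transition state. A word on terms: by bond order is meant the Wiberg bond order in the IAO basis, by charge the IAO charge, at B3LYP-D3(BJ)/def2-SVP on the data set's geometries. For the two partial bonds the calculation gives a C4-O6 bond order of 0.38 at the transition state and a C8-C4 bond order of 0.27. On how far each has changed: C4-O6 stands at 62% of its change in bond order, and C8-C4 stands at 29% of its change in bond order. Over both bonds, the two forming and breaking bonds have made 45% of their change in bond order on average. The other two ring bonds show a C8-C9 bond order of 1.31 and a C9-O6 bond order of 1.24.

For the energies a convention is needed: barriers are counted from the reactant as the data set optimised it on its own; unless something else is named they are given in electronic energy, in the gas phase, at B3LYP-D3/TZVP. The energies are the RGD1 data set's own, at B3LYP-D3/TZVP; the set assigned the saddle point to this reaction with a trained classifier and reports no path followed from it at a DFT level; bond orders and charges are ours, at B3LYP-D3(BJ)/def2-SVP on the data set's geometries. The data set lists this step in the opposite direction: the side told here as the reactant is the one that it lists as the product, and the barrier told here is counted from the data set's own energies of the saddle point and of that side. For the shift itself the calculation gives a 50.7 kcal/mol barrier in electronic energy at B3LYP-D3/TZVP in the gas phase (above the reactant as the data set optimised it on its own). Between the two sides it gives a -23.4 kcal/mol reaction energy in electronic energy at B3LYP-D3/TZVP in the gas phase (between the molecules of the two sides, each as the data set optimised it on its own). For the way back it gives a reverse barrier in electronic energy at B3LYP-D3/TZVP in the gas phase (above the product as the data set optimised it on its own) that comes to 74.2 kcal/mol.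

That leaves the verdicts, item by item. On the barrier: the blind forecast of 39.0 kcal/mol for the barrier in electronic energy at B3LYP-D3/TZVP in the gas phase (above the reactant as the data set optimised it on its own) came out 11.7 kcal/mol too low. On the breaking bond: the blind forecast of 1.92 Å for C4-O6 at the transition state came out 0.07 Å too long, which counts as a hit. On the forming bond: the forecast of 2.08 Å for C8-C4 came out 0.17 Å too short. On the position of the transition state: the blind forecast that the transition state would be central holds: the saddle point is central.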